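On seeing `c1cc(ccc1Cl)CSc1nc(-c2ccccc2)c(C#N)[c:9]([Cl:7])n1.[O-:6][c:4]1ccccc1>>c1ccccc1-c1c([c:9](nc(SCc2ccc(cc2)Cl)n1)[O:6][c:4]1ccccc1)C#N.[Cl-:7]`, the forecaster judged C9 to be strongly activated. The drawing shows an attack of an anion on an aromatic carbon that bears a halogen. A quick read of the drawing, for my own later use: C9 carries Cl7 and stands between a ring nitrogen and the ring carbon that bears the cyano group. The same six-membered ring also bears a phenyl group and a sulfur, and that sulfur is tied through a methylene group to a chlorinated benzene ring. The phenoxide brings O6, bonded to C4. As drawn, C9-O6 forms and C9-Cl7 breaks. In the product O6 is bonded to both C4 and C9, and Cl7 stands alone as chloride.

Back to the forecast. The forecaster reasoned that the two ring nitrogens and the neighbouring cyano group would do the activating. Phenoxide was thought to be a delocalized, fairly weak nucleophile that would have to pay to localize charge on oxygen before attack. The poor electron supply of the ring should offset much of that cost. The forecaster expected the highest point to look like the addition step, with the carbon-oxygen bond mostly formed. The carbon-chlorine bond should stretch only moderately, with the carbon pyramidalizing. The forecaster argued that a bare anion and an activated ring should pull the barrier down, while the stabilized phenoxide should push it up. The forecaster concluded with one figure for the barrier and one length each for C9-O6 and C9-Cl7 at the highest point.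

Over to the calculation. Both energies and geometries come from a neural network potential named OrbMol v2. A note on the convention: gas-phase electronic energy is meant, counted from the two partners' complex, except where stated.

Height of the step: the two partners face a 4.1 kcal/mol barrier. The blind forecast of 9.0 kcal/mol for the barrier turned out 4.9 kcal/mol too high. For the step as a whole, the calculation adds a reaction energy that comes to -18.8 kcal/mol from the first minimum to the last, the products staying together as one complex. The path was followed from one initial conformer.

Now the geometry. Charges and Wiberg bond orders come from GFN2-xTB.

The new bond comes up next, and the product gives its reference: the product has C9-O6 at 1.36 Å at the product end. The saddle point shows C9-O6 with a bond order of 0.28 at the transition state and C9-O6 measuring 2.05 Å in the transition state. The guess of 1.95 Å for C9-O6 lay 0.10 Å too short. The other bond at O6 gets a line in these notes too: the saddle point shows C4-O6 with a bond order of 1.28.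

Last comes the bond to chlorine, with the reactant as its reference: the substrate has C9-Cl7 of length 1.73 Å in the path's first minimum. The saddle point shows C9-Cl7 with a bond order of 0.96 at the transition state and C9-Cl7 measuring 1.74 Å at the saddle point. The guess of 1.88 Å for C9-Cl7 was 0.14 Å too long. The potential was built to copy ωB97M-V/def2-TZVPD. To agree with DFT on steps of this kind, the energy of the saddle point was lowered by three tenths of a kcal/mol.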